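The bonds to be made and broken, named by their atom labels, are read off the reaction `C[c:2]1[cH:6]o[c:9](O)[c:3]1C>>C[C:2]1=[C:3](C)[C@:9]2(O)O[C@@H:6]21`. A class here gathers steps in which the same bonds change; in this step a carbon-carbon bond forms, an aromatic carbon-carbon bond becomes a double bond, two aromatic carbon-carbon bonds become single bonds and two aromatic carbon-oxygen bonds become single bonds; its fellow members are steps that start from one molecule, from a public data set, recomputed here. The sorting looks at the changing bonds and at which of them share an atom, at nothing beyond in the molecule; the members hold up to 10 non-hydrogen atoms. One bond has to be made, C9-C6, and none is broken outright; the remaining changes are changes of bond order within the ring. The reactant `C[c:2]1[cH:6]o[c:9](O)[c:3]1C` is a furan, a five-membered aromatic ring of the four carbons C2, C3, C9 and C6 and one oxygen, which stands between C6 and C9. C9 bears a hydroxyl group, C3 and C2 each bear a methyl group, and C6 bears a hydrogen. The new bond joins the two carbons attached to the ring oxygen. C9-C3 drops to a single bond, C2-C6 drops to a single bond, and C3-C2 rises to a double bond. The product `C[C:2]1=[C:3](C)[C@:9]2(O)O[C@H:6]12` is an isomer of the reactant with two new rings that share C9-C6: a three-membered ring of C9, C6 and the oxygen, and a four-membered carbon ring of C9, C3, C2 and C6 that holds the double bond. C9 now bears the hydroxyl group and the oxygen of the three-membered ring, and C6 bears its hydrogen and that same oxygen. One level throughout, B3LYP-D3(BJ)/def2-SVP, gas phase, geometries and harmonic frequencies included; in this class one molecule passes through the saddle point; each barrier is taken from the minimum at the reactant end of the path. At absolute zero the vibrations still hold energy, the zero-point energy; its change up to the saddle point corrects the electronic barrier. The electronic barrier of this step, 90.9 kcal/mol, becomes 88.5 kcal/mol with zero-point energy: the correction amounts to -2.4 kcal/mol. In the 57 steps counted for this class the median correction is -2.8 kcal/mol, four in five from -3.2 kcal/mol to -2.1 kcal/mol; this step's correction lies inside that range. A margin of 0.7 kcal/mol around the electronic barrier less 2.8 kcal/mol took in at least four in five of these steps: keep it for a further step. Here: 90.9 kcal/mol less 2.8 kcal/mol leaves 88.1 kcal/mol, against 88.5 kcal/mol computed: 0.4 kcal/mol apart, inside the margin.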